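A careful reader asks what is drawn: `O(c1cc2c(cc1)NC(=O)/C2=N\NC(=S)NC[CH:8]=[CH2:1])C(F)(F)F.[N+:6](#[C:3]C1CCCCC1)[O-:4]>>N1C(/C(c2cc(ccc21)OC(F)(F)F)=N\NC(=S)NC[C@@H:8]1[CH2:1][C:3](C2CCCCC2)=[N:6][O:4]1)=O`. As drawn, the step is a cycloaddition of a nitrile oxide to a terminal alkene.

The forecaster was shown the drawings, the bonds that change, the method and what was asked, but no number. It thought that the alkene of the allyl group was unactivated. The forecaster reasoned that the methylene link insulated it from the thiourea and the isatin hydrazone units, and that those units should have scant effect on the reacting atoms. It concluded that the transition state should resemble that of a simple monosubstituted alkene.

How long should the two forming bonds be at the transition state? The forecaster expected the carbon-carbon bond to be the shorter of the two. It reasoned that the bending of the dipole and the pyramidalization at the terminal alkene carbon should favour that contact. It expected the oxygen to stay further off at the substituted internal carbon.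

And how high should the barrier be? The forecaster assumed a base value for this reaction class and then adjusted it. The forecaster reasoned that the oxygen of the nitrile oxide might be drawn to the thiourea or hydrazone hydrogens or to the aromatic ring in the reactants. Some of that attraction would have to be given up to reach the alkene, which should add slightly to the barrier. The forecaster argued that dispersion contacts could persist at the transition state and work against that.

Now the calculation. The origin of the energies and coordinates is OrbMol v2 (a neural network potential). The potential was built to copy ωB97M-V/def2-TZVPD. Geometries and energies both carry a correction from a small network trained on similar steps at the potential's target DFT level. The measure is gas-phase electronic energy, from the complex of the two partners.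

What has to be known about the height of the step? The reaction faces a 19.5 kcal/mol barrier. The blind forecast of 15.0 kcal/mol for the barrier lay 4.5 kcal/mol too low. A single conformer and arrangement of the partners was followed, and a lower one is not ruled out.

What of the product side? The step comes with a reaction energy of -41.5 kcal/mol from one end of the path to the other.

How far have the bonds changed at the transition state? Charges and Wiberg bond orders were computed with GFN2-xTB. Among the bonds drawn in the reactants, the saddle point shows a bond order of 1.68 for C1-C8 in the transition structure, a bond order of 2.11 for C3-N6 and a bond order of 1.34 for N6-O4.

What of the charge on each partner? The substrate has given up electron density at the transition state, and the cyclohexyl nitrile oxide has taken up electron density at the transition state.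

Now the new bonds, one at a time. C1-C3 joins the terminal alkene carbon to the nitrile oxide carbon. The saddle point has C1-C3 at 2.12 Å. The guess of 2.22 Å for C1-C3 was 0.10 Å too long. How much of a bond is that? The same structure carries a bond order of 0.29 for C1-C3, and the product has C1-C3 of length 1.51 Å at the path's end.

What remains is C8-O4, which joins the internal alkene carbon to the nitrile oxide oxygen. The product shows C8-O4 at 1.45 Å at the product end of the path. The saddle point has a bond order of 0.19 for C8-O4 in the transition structure, with C8-O4 of length 2.34 Å in the transition structure. The forecast of 2.42 Å for C8-O4 lay 0.08 Å too long.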